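Two bonds have to be made in `N#CC[C:9]#[N+:7][S-:2].CO/[CH:8]=[CH:6]/C=O>>CO[C@@H:8]1[C:9](CC#N)=[N:7][S:2][C@H:6]1C=O`: C9-C8 and S2-C6. Does any bond have to be broken? As drawn, none does: C9-N7 is drawn triple on the left and double on the right, and C8-C6 drops to a single bond.

Now read the left side with me. In `N#CC[C:9]#[N+:7][S-:2]`, C9 carries a cyanomethyl group and is bonded to N7, which bears the formal positive charge, while S2, bonded to N7, bears the formal negative charge. In `CO/[CH:8]=[CH:6]/C=O`, C8 carries the methoxy group, C6 carries the formyl group, and the two carbons are joined by the double bond.

And the right side? C9 is bonded to C8 and S2 to C6, so a ring closes. Count round it and you meet C8, C9, N7, S2 and C6: five atoms. The methoxy group stays on C8, the formyl group on C6 and the cyanomethyl group on C9.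

As drawn, from left to right, this step is a 1,3-dipolar cycloaddition of a nitrile sulfide to an alkene.

So two things are open for you. Where on the path does the transition state lie? And do the two new bonds change together or one after the other?

To answer these we need to agree on our terms. What follows is electronic energy at B3LYP-D3(BJ)/def2-SVP in the gas phase wherever nothing else is named, with each barrier counted from the complex of the two partners. By bond order is meant the Wiberg bond order in the IAO basis.

We walk from the reactant end now, and you keep your eye on two distances, C9 to C8 and S2 to C6, each with its bond order beside it. In the calculation, at 25% of the stretch of the path in which the bonds change the electronic energy at B3LYP-D3(BJ)/def2-SVP in the gas phase is 13.9 kcal/mol above the complex of the two partners, with C9-C8 at 2.22 Å (bond order 0.24), S2-C6 at 2.84 Å (0.14).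

Next, stay with the molecule and look for the top of the climb. Where is it? The transition state lies at 33% of the stretch of the path in which the bonds change. Judged by how far the bond changes have come, the transition state is early. And how high is that top? The climb comes out as a 14.6 kcal/mol barrier in electronic energy above the complex of the two partners at B3LYP-D3(BJ)/def2-SVP in the gas phase, and as a 17.0 kcal/mol barrier in electronic energy above the complex of the two partners at ωB97M-V/def2-TZVP//B3LYP-D3(BJ)/def2-SVP in the gas phase.

What about your second question, the one on the two new bonds? The path runs in one stage. Now look at where each new bond stands on that stretch: C9-C8 reaches half of its change at 40% of the stretch of the path in which the bonds change, and S2-C6 reaches half of its change at 53% of that stretch.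

Go on to the last point we will visit, and read the same two distances again. You now see that at 97% of the stretch of the path in which the bonds change the electronic energy at B3LYP-D3(BJ)/def2-SVP in the gas phase is 16.9 kcal/mol below the complex of the two partners, with C9-C8 at 1.54 Å (bond order 0.94), S2-C6 at 2.10 Å (0.82). In the calculation, at 97% of that stretch the path is not yet at its end: the energy there lies 9.0 kcal/mol above the minimum at the product end of the path. The calculation gives a reaction energy in electronic energy between the minima at the two ends of the path at B3LYP-D3(BJ)/def2-SVP in the gas phase that comes to -25.9 kcal/mol. With the geometries unchanged, a better level, ωB97M-V/def2-TZVP, gives this step a reaction energy of -37.6 kcal/mol.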